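Read from the structures, the step is `COCc1ccc[c:5]([O:3]/[C:2](C(F)(F)F)=[N:1]/C)c1>>COCc1ccc[c:5]([N:1](C)[C:2](C(F)(F)F)=[O:3])c1`. On the left, C2 carries the trifluoromethyl group and N1 carries a methyl group. O3 links C2 to the ring carbon C5, and a methoxymethyl group sits meta to C5 on the same ring. On the right, N1 bears the methyl group, the ring and C2 at once. So the C5-N1 bond forms and the C5-O3 bond breaks, while O3-C2 rises to a double bond and C2-N1 drops to a single bond. As drawn, from left to right, this step is a Chapman rearrangement.

The forecaster pictured N1 and O3 both partly bonded to C5 in a tight cyclic transition state. It judged that this arrangement would be hard to reach, and it reasoned that nucleophilic attack on a ring carbon would disturb the ring as well. The forecaster reasoned that the trifluoromethyl group would reduce the nucleophilicity of N1 and push the barrier up. The forecaster thought the methoxymethyl group essentially neutral at C5, and it concluded that the ring would be a poor acceptor. For the overall energy change, the forecaster expected the product to lie clearly below the reactant. It reasoned that a carbon-oxygen double bond would replace a carbon-nitrogen double bond, and that the nitrogen lone pair would conjugate strongly with the carbonyl. The aryl group should also sit more comfortably on nitrogen than on oxygen.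

Unless something else is named, barriers are counted from the reactant at its lowest located minimum and given in electronic energy, in the gas phase, at ωB97M-V/def2-TZVP//B3LYP-D3(BJ)/def2-SVP. The calculation arrives at a 45.3 kcal/mol barrier at ωB97M-V/def2-TZVP//B3LYP-D3(BJ)/def2-SVP in the gas phase, in electronic energy, above the reactant at its lowest located minimum. The blind forecast of 45.0 kcal/mol for the barrier in electronic energy above the reactant at its lowest located minimum at ωB97M-V/def2-TZVP//B3LYP-D3(BJ)/def2-SVP in the gas phase turned out 0.3 kcal/mol too low, which counts as a hit.

The minimum at the reactant end of the path is a starting point of its own, and from it the climb comes out as a 44.7 kcal/mol barrier at ωB97M-V/def2-TZVP//B3LYP-D3(BJ)/def2-SVP in the gas phase, in electronic energy, above the minimum at the reactant end of the path.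

The saddle point and its minima can also be kept fixed while the method of the energy changes. On those geometries, the barrier in electronic energy above the reactant at its lowest located minimum in the gas phase, always with the saddle point and the minima on both sides as optimised at B3LYP-D3(BJ)/def2-SVP, comes to 44.0 kcal/mol at B3LYP-D3(BJ)/def2-SVP, 44.1 kcal/mol at PBE0-D3(BJ)/def2-SVP, 45.3 kcal/mol at ωB97X-D/def2-TZVP and 45.3 kcal/mol at ωB97M-V/def2-TZVP. Two of these values can be set against the level that produced the geometries. Going from B3LYP-D3(BJ)/def2-SVP to PBE0-D3(BJ)/def2-SVP//B3LYP-D3(BJ)/def2-SVP, in electronic energy in the gas phase, moves the barrier, counted from the reactant at its lowest located minimum, by 0.1 kcal/mol: the two values count as about the same. Going from B3LYP-D3(BJ)/def2-SVP to ωB97X-D/def2-TZVP//B3LYP-D3(BJ)/def2-SVP, in electronic energy in the gas phase, raises the barrier, counted from the reactant at its lowest located minimum, by 1.3 kcal/mol.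

The step ends in the product. The path closes with a -18.6 kcal/mol reaction energy at ωB97M-V/def2-TZVP//B3LYP-D3(BJ)/def2-SVP in the gas phase, in electronic energy, between the minima at the two ends of the path. Beside it stands a -19.9 kcal/mol reaction energy at B3LYP-D3(BJ)/def2-SVP in the gas phase, in electronic energy, between the minima at the two ends of the path. Then comes a -19.5 kcal/mol reaction energy at ωB97M-V/def2-TZVP//B3LYP-D3(BJ)/def2-SVP in the gas phase, in electronic energy, between the reactant and the product, each at its lowest located minimum. The blind forecast of -17.0 kcal/mol for the reaction energy in electronic energy between the reactant and the product, each at its lowest located minimum at ωB97M-V/def2-TZVP//B3LYP-D3(BJ)/def2-SVP in the gas phase turned out 2.5 kcal/mol too high.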